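`C[CH:5]=[O:4].N[C:8](N)=[N:7]O`

C5-N7 and O4-C8 are the bonds to make, and C5-O4 and C8-N7 are the double bonds that each drop to a single bond, in `C[CH:5]=[O:4].N[C:8](N)=[N:7]O>>C[CH:5]1[O:4][C:8](N)(N)[N:7]1O`. A carbon-nitrogen bond forms, a carbon-oxygen bond forms, a carbon-nitrogen double bond becomes a single bond and a carbon-oxygen double bond becomes a single bond: this step and the other members of its class, steps that start from two molecules, taken from a public data set and computed anew, share this pattern of bonds. The class takes in which changing bonds share an atom and leaves out all else in a structure; in size the members go up to 9 non-hydrogen atoms.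

One molecule, `C[CH:5]=[O:4]`, is acetaldehyde: C5 is the carbonyl carbon, bearing a methyl group and one hydrogen, and O4 is the oxygen doubly bonded to it, with nothing else attached. The other, `N[C:8](N)=[N:7]O`, is a hydroxyguanidine: C8 carries two amino groups and is doubly bonded to N7, and N7 carries the hydroxyl group. Each molecule brings one double bond between carbon and a heteroatom. The new bonds pair these two double bonds crosswise: the aldehyde carbon C5 goes to the nitrogen N7, and the aldehyde oxygen O4 goes to the carbon C8, so each carbon gains a bond to the heteroatom of the other molecule. New in the product, `C[CH:5]1[O:4][C:8](N)(N)[N:7]1O`, is a four-membered ring of two carbons, one oxygen and one nitrogen. C5 now bears the methyl group, its hydrogen, O4 and N7. C8 now bears its two amino groups, O4 and N7. O4 links the two carbons, and N7 links them too while carrying the hydroxyl group.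

Electronic energies in the gas phase, barriers from the separated molecules; both levels on geometries from B3LYP-D3(BJ)/def2-SVP. 32.2 kcal/mol at B3LYP/def2-SVP, 26.8 kcal/mol at B3LYP-D3(BJ)/def2-SVP: this step's barrier moves by -5.4 kcal/mol between the two. Its class, 88 steps computed alike, has a median of -4.7 kcal/mol for that change, with eight of ten from -5.9 kcal/mol to -3.9 kcal/mol: this step lies inside that span. For a next step of this class computed alike, add the class's median to its barrier at B3LYP/def2-SVP and allow 1.2 kcal/mol either way for the barrier at B3LYP-D3(BJ)/def2-SVP: it held in eight of ten or more of these steps. If nothing is added, this step's barrier at B3LYP/def2-SVP is 5.4 kcal/mol off the one at B3LYP-D3(BJ)/def2-SVP; once the median is added the distance is 0.7 kcal/mol (the sum: 27.5 kcal/mol): within the allowance. The 88 steps counted include this step.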